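Before any energy is trusted, what stands on the reacting atoms of `CC1(C)C[CH:7]([N+:1](C)(C)[O-:8])[CH2:5]1>>CC1(C)C[CH:7]=[CH:5]1.C[N:1](C)[OH:8]`? The drawn ring has four members, and one of its carbons bears two methyl groups. C7 carries N1, which bears two methyl groups and O8. N1 has a formal positive charge and O8 a formal negative charge. C5 sits next to C7 in the ring and carries H5. What has to change? H5-O8 forms, H5-C5 and C7-N1 break, and C5-C7 rises to a double bond. The step drawn here, read from left to right, is a Cope elimination.

From these structures one would expect O8 to act as an internal base and pull H5 off C5. The forecaster reasoned that the four-membered ring would work against the step. It expected the ring angles to open toward the product and part of that cost to be felt at the saddle point. It expected a barrier a little above that of an open-chain analogue. The forecaster reasoned that relief of the charge separation and a new oxygen-hydrogen bond should make the step release energy. It expected the lost carbon-nitrogen and carbon-hydrogen bonds and the ring of the product to offset much of that gain and leave the products below the reactant.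

How high, then, is the saddle point? What follows is electronic energy at ωB97M-V/def2-TZVP on geometries from B3LYP-D3(BJ)/def2-SVP in the gas phase, with each barrier counted from the reactant at its lowest located minimum, wherever nothing else is named. For the saddle point the calculation gives a 34.5 kcal/mol barrier at ωB97M-V/def2-TZVP//B3LYP-D3(BJ)/def2-SVP in the gas phase, in electronic energy, above the reactant at its lowest located minimum. As to its height, the blind forecast of 29.0 kcal/mol for the barrier in electronic energy above the reactant at its lowest located minimum at ωB97M-V/def2-TZVP//B3LYP-D3(BJ)/def2-SVP in the gas phase lies 5.5 kcal/mol under the calculated value.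

Does a bare electronic energy tell all that has to be known? Adding zero-point energy leaves a 30.0 kcal/mol barrier at ωB97M-V/def2-TZVP//B3LYP-D3(BJ)/def2-SVP in the gas phase, in electronic energy with zero-point energy, above the reactant at its lowest located minimum. Enthalpy brings a 30.1 kcal/mol barrier at ωB97M-V/def2-TZVP//B3LYP-D3(BJ)/def2-SVP in the gas phase, in enthalpy, above the reactant at its lowest located minimum. Harmonic free energy brings a 30.0 kcal/mol barrier at ωB97M-V/def2-TZVP//B3LYP-D3(BJ)/def2-SVP in the gas phase, in free energy (harmonic, 1 atm), above the reactant at its lowest located minimum. The treatment of low modes after Grimme gives each vibration an entropy between that of a harmonic oscillator and that of a free rotor, closer to the rotor the softer the vibration, while zero-point energy and enthalpy stay harmonic. That treatment comes to a 29.8 kcal/mol barrier at ωB97M-V/def2-TZVP//B3LYP-D3(BJ)/def2-SVP in the gas phase, in free energy (low modes after Grimme, 1 atm), above the reactant at its lowest located minimum. What of the standard state? The harmonic treatment answers with a 30.0 kcal/mol barrier at ωB97M-V/def2-TZVP//B3LYP-D3(BJ)/def2-SVP in the gas phase, in free energy (harmonic, 1 M), above the reactant at its lowest located minimum. The low-mode treatment answers with a 29.8 kcal/mol barrier at ωB97M-V/def2-TZVP//B3LYP-D3(BJ)/def2-SVP in the gas phase, in free energy (low modes after Grimme, 1 M), above the reactant at its lowest located minimum.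

What do other levels say on the same geometries? On the geometries optimised at B3LYP-D3(BJ)/def2-SVP, the saddle point's and those of the minima on both sides, the barrier in electronic energy above the reactant at its lowest located minimum in the gas phase comes to 25.7 kcal/mol at B3LYP-D3(BJ)/def2-SVP, 34.6 kcal/mol at M06-2X/6-31G(d), 30.1 kcal/mol at PBE0-D3(BJ)/def2-TZVP, 33.3 kcal/mol at ωB97X-D/def2-TZVP and 34.5 kcal/mol at ωB97M-V/def2-TZVP. How far does each stand from the level that built those geometries? With B3LYP-D3(BJ)/def2-SVP as the reference, PBE0-D3(BJ)/def2-TZVP//B3LYP-D3(BJ)/def2-SVP gives a barrier, counted from the reactant at its lowest located minimum, that is 4.4 kcal/mol higher, in electronic energy in the gas phase. Next, with B3LYP-D3(BJ)/def2-SVP as the reference, ωB97X-D/def2-TZVP//B3LYP-D3(BJ)/def2-SVP gives a barrier, counted from the reactant at its lowest located minimum, that is 7.6 kcal/mol higher, in electronic energy in the gas phase. And with B3LYP-D3(BJ)/def2-SVP as the reference, M06-2X/6-31G(d)//B3LYP-D3(BJ)/def2-SVP gives a barrier, counted from the reactant at its lowest located minimum, that is 8.9 kcal/mol higher, in electronic energy in the gas phase.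

Where does the step lead? The path ends at an 11.1 kcal/mol reaction energy at ωB97M-V/def2-TZVP//B3LYP-D3(BJ)/def2-SVP in the gas phase, in electronic energy, between the minima at the two ends of the path. The same minima carry an 8.0 kcal/mol reaction energy at B3LYP-D3(BJ)/def2-SVP in the gas phase, in electronic energy, between the minima at the two ends of the path. The two sides show a 16.4 kcal/mol reaction energy at ωB97M-V/def2-TZVP//B3LYP-D3(BJ)/def2-SVP in the gas phase, in electronic energy, between the separate, relaxed molecules of the two sides. The blind forecast of -4.0 kcal/mol for the reaction energy in electronic energy between the separate, relaxed molecules of the two sides at ωB97M-V/def2-TZVP//B3LYP-D3(BJ)/def2-SVP in the gas phase lies 20.4 kcal/mol under the calculated value.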